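What do I look at in this step, and what margin do I keep for a further one of its class? Begin with the groups around the reacting atoms in the drawing, `CC(C)(C)/[C:1](=[CH:6]/[N-:9][N+:7]#[C:2]C)[CH3:10]>>CC(C)(C)[C:1](/[CH:6]=[N:9]\[N:7]=[CH:2]\C)=[CH2:10]`. C2, the carbon that receives the hydrogen, carries a methyl group. C10 is the methyl carbon that gives up H10, and it stands on C1, which also carries a tert-butyl group. The step drawn here, read from left to right, is a [1,6] shift of hydrogen from a methyl group, cis to the dipole on the far carbon of the vinyl group, to the nitrile carbon of an N-vinyl nitrile imine, giving an azine. This shift is one of two rival steps of this nitrile imine, and this calculation does not show it to beat the other, ring closure to a 4H-pyrazole.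

On the left stands the nitrile imine. Its chain runs from C2 through N7 and N9 to C6, with a formal positive charge on N7 and a formal negative charge on N9, and C6 bears one hydrogen. On the right stands the azine, drawn with no formal charges. H10-C2 is the new bond to hydrogen on the product side, and H10-C10 breaks. C2 then has the former H10 and its methyl group as partners beside N7. N7-C2 drops from a triple to a double bond. C6-N9 rises to a double bond, and C1-C6 drops to a single bond. C10-C1 rises to a double bond, with C10 as a methylene end.

All energies are electronic energies in the gas phase; reaction energies are differences between the reactant and the product, each at its lowest located minimum; one set of geometries, optimised at B3LYP-D3(BJ)/def2-SVP, serves both levels. The reaction energy of this step is -17.6 kcal/mol at B3LYP-D3(BJ)/def2-SVP, -23.5 kcal/mol at ωB97M-V/def2-TZVP; the shift is -5.9 kcal/mol. Among the 99 steps counted for this class, the median shift is -7.2 kcal/mol, with eight of ten between -8.6 kcal/mol and -5.9 kcal/mol; this step, one of those counted, lies at the upper end of that span. Given a further step of the class, take 7.2 kcal/mol off its reaction energy at B3LYP-D3(BJ)/def2-SVP to estimate the one at ωB97M-V/def2-TZVP, with a margin of 1.4 kcal/mol (how far that span reaches from its median); that margin is on the change of level alone. This step by the rule: -17.6 kcal/mol less 7.2 kcal/mol comes to -24.8 kcal/mol, against -23.5 kcal/mol at ωB97M-V/def2-TZVP, a gap of 1.3 kcal/mol, inside the margin; without the median shift the two values lie 5.9 kcal/mol apart.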